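`c1coc([C@H:11]2[C@H:4]3[CH:1]=[CH:7][C@H:8]([CH:9]=[CH:2]3)[CH2:10]2)c1`

Reacting atoms, for later me. A furan ring sits on C11, joined through the ring carbon next to its oxygen, and C11 also carries one hydrogen; its neighbour C10 is a methylene end. The two of them form one saturated two-carbon bridge of the reactant, and the step as drawn is `c1coc([C@H:11]2[C@H:4]3[CH:1]=[CH:7][C@H:8]([CH:9]=[CH:2]3)[CH2:10]2)c1>>[cH:7]1[cH:1][cH:4][cH:2][cH:9][cH:8]1.c1coc([CH:11]=[CH2:10])c1`. The step drawn here, read from left to right, is a retro-Diels-Alder loss of an alkene from a bicyclooctadiene to an arene.

The skeleton has two bridgeheads, C4 and C8, each bearing one hydrogen. Three two-carbon bridges join them. C1 and C7 are double-bonded to each other, with C1 on C4 and C7 on C8. C2 and C9 are double-bonded to each other, with C2 on C4 and C9 on C8. C11 and C10 make up the saturated bridge, with C11 on C4 and C10 on C8. Each pair of bridges closes a six-membered ring. Three centres, C4, C8 and C11, carry stereo marks as drawn, and the products carry none.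

The saturated bridge leaves: C4-C11 breaks and C8-C10 breaks, two bonds in all. The six carbons C1, C7, C8, C9, C2 and C4 stay as one ring, benzene, each with one hydrogen. C4-C1, C4-C2, C7-C8 and C8-C9 gain double-bond character. C1-C7 and C9-C2 pass from drawn double bonds to ring bonds of that benzene, their order down. C10-C11 rises to a double bond, which makes the departing fragment vinylfuran. C11 now holds the furan ring and one hydrogen, and C10 holds two hydrogens.

Counted from the reactant at its lowest located minimum: electronic energies, gas phase, geometries from B3LYP-D3(BJ)/def2-SVP throughout. The barrier of this step: 28.6 kcal/mol at M06-2X/def2-TZVP; 32.4 kcal/mol at ωB97M-V/def2-TZVP; the move, +3.8 kcal/mol. For that change the class's median is +3.2 kcal/mol over 112 steps computed alike; eight of ten lie between +2.9 kcal/mol and +3.5 kcal/mol; this step lies over the upper end of that span. For a next step of this class computed alike: add the class's median to the barrier at M06-2X/def2-TZVP and allow for 0.3 kcal/mol: in eight of ten or more of these steps the sum lay that near the barrier at ωB97M-V/def2-TZVP. This step's own sum, 31.8 kcal/mol, misses its barrier at ωB97M-V/def2-TZVP by 0.6 kcal/mol: more than the allowance; without the median added the miss is 3.8 kcal/mol; this step is itself among the 112 steps counted.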